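Notes to self on this rearrangement, starting from the drawing. The reactant `C=[C:3](N[C:2](N)=[O:8])[C:4](C)=O` has an alkene carbon C3 that bears three things: a terminal methylene group through the double bond, the nitrogen of a urea unit, and the acetyl carbon C4. C4 carries a methyl group and its own carbonyl oxygen. On the other side of the linking nitrogen sits the urea carbon C2, with an amino group and the carbonyl oxygen O8. The chain C3, nitrogen, C2 is the part that folds up into the product.

The product is `C=[C:3]1N[C:2]1(N)[O:8][C:4](C)=O`. Reading the two drawings against each other: C2-C3 forms, which closes a three-membered ring made of C3, the nitrogen and C2, with the methylene group still outside the ring on C3. C4-C3 breaks, so the acetyl group leaves the alkene carbon. C4-O8 forms, so the acetyl group ends up on the former urea oxygen as an acetate ester. C2-O8 drops to a single bond. The whole thing is written as `C=[C:3](N[C:2](N)=[O:8])[C:4](C)=O>>C=[C:3]1N[C:2]1(N)[O:8][C:4](C)=O`. At the saddle point the reacting atoms C2, C3, C4 and O8 form a ring of four atoms.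

The saddle point and the minima on both sides of it were optimised at B3LYP-D3(BJ)/def2-SVP, and every other level here is a single point on those structures. The open questions for these notes: how does the barrier of this one step differ when the level is changed, in which direction, and by how much? And what is the barrier itself in each case?

Convention before any energy: unless something else is named, an energy here is an electronic energy at B3LYP-D3(BJ)/def2-SVP in the gas phase, and a barrier is counted from the minimum at the reactant end of the path.

Shifts come ahead of absolute values, and I start with the level that shares the basis set of the geometry level. For that one, going from B3LYP-D3(BJ)/def2-SVP to B3LYP/def2-SVP//B3LYP-D3(BJ)/def2-SVP, in electronic energy in the gas phase, moves the barrier, counted from the minimum at the reactant end of the path, by 0.1 kcal/mol, which counts as about the same. Next level in the series: going from B3LYP-D3(BJ)/def2-SVP to M06-2X/def2-TZVP//B3LYP-D3(BJ)/def2-SVP, in electronic energy in the gas phase, lowers the barrier, counted from the minimum at the reactant end of the path, by 2.3 kcal/mol. And the remaining one: going from B3LYP-D3(BJ)/def2-SVP to ωB97M-V/def2-TZVP//B3LYP-D3(BJ)/def2-SVP, in electronic energy in the gas phase, lowers the barrier, counted from the minimum at the reactant end of the path, by 2.7 kcal/mol.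

Now the barriers themselves, levels in the same order. For the acetyl transfer with ring closure, keeping the structures of the saddle point and of the minima on both sides as B3LYP-D3(BJ)/def2-SVP gave them, the barrier in electronic energy above the minimum at the reactant end of the path in the gas phase is 92.5 kcal/mol at B3LYP-D3(BJ)/def2-SVP, 92.6 kcal/mol at B3LYP/def2-SVP, 90.2 kcal/mol at M06-2X/def2-TZVP and 89.8 kcal/mol at ωB97M-V/def2-TZVP.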